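The bonds to be made and broken can be read from the drawing: `[CH:6]#[N+:4][NH-:5].c1coc(C[C:9]#[CH:2])n1>>c1coc(C[c:9]2[cH:6][n:4][nH:5][cH:2]2)n1`. The step drawn here, read from left to right, is a 1,3-dipolar cycloaddition of a nitrile imine to an alkyne. Two bonds form and none is drawn as breaking: C6-C9 joins the carbon of the nitrile imine to the inner alkyne carbon, and N5-C2 joins its outer nitrogen to the alkyne carbon that carries hydrogen. C6-N4 and C9-C2 are triple bonds on the left and ring bonds on the right. The nitrile imine `[CH:6]#[N+:4][NH-:5]` is the parent one: C6 carries one hydrogen, N4 has the formal positive charge, and N5 carries one hydrogen and the formal negative charge. The alkyne `[CH:2]#[C:9]Cc1ncco1` has a hydrogen on C2, and C9 bears a methylene group that links it to the carbon between oxygen and nitrogen of an oxazole ring. The product `c1coc(C[c:9]2[cH:6][n:4][nH:5][cH:2]2)n1` holds a new five-membered pyrazole ring of C9, C6, N4, N5 and C2, with no formal charges. In that ring, C9 stands between C6 and C2 and bears the methylene group. Every barrier here is an electronic energy at B3LYP-D3(BJ)/def2-SVP; no structure was relaxed in a solvent model: each such model acts on the gas-phase geometries as they are; every barrier is taken from the separated molecules. From the gas phase to a conductor-like polarizable continuum model of acetonitrile this step's barrier goes from 5.1 kcal/mol to 8.1 kcal/mol; the shift with the change of medium is +3.0 kcal/mol. Among the steps counted for the class, 341 in all, the median of the shifts is +2.1 kcal/mol, and +1.3 kcal/mol to +3.1 kcal/mol is the span of eight in ten; this step belongs to those counted and lies within that span. Should a further step of the class come up, add 2.1 kcal/mol to its barrier in the gas phase to estimate the one in the conductor-like model of acetonitrile; that estimate has a margin of 1.0 kcal/mol (so far does the span reach from its median); the margin takes up the spread of the shift: how near a continuum model comes to a real solvent is another matter. On the present step 5.1 kcal/mol plus 2.1 kcal/mol comes out at 7.2 kcal/mol; the barrier computed in the conductor-like model of acetonitrile is 8.1 kcal/mol, and that leaves 0.9 kcal/mol, inside the margin; without the 2.1 kcal/mol of the rule the gap is 3.0 kcal/mol.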